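`C[C:6](=[CH2:8])[O:3][CH2:7]/[CH:2]=[CH:9]/Cl`

Six atoms carry all the change in this rearrangement: O3, C6, C8, C9, C2 and C7. In the starting enol ether `C[C:6](=[CH2:8])[O:3][CH2:7]/[CH:2]=[CH:9]/Cl` they make an open chain. O3 is bonded to C6 and to C7. C6 also holds a methyl group and is doubly bonded to the methylene carbon C8. From C7 the chain runs on to C2, and C2 is doubly bonded to C9, the carbon with the chlorine. The two chain ends are C8 and C9, and the product `C[C:6]([CH2:8][C@H:9](Cl)[CH:2]=[CH2:7])=[O:3]` has them joined.

Reading the two drawings side by side gives the whole bookkeeping. C8-C9 forms. O3-C7 breaks. C6-O3 rises to a double bond, and the oxygen ends up as a ketone carbonyl. C7-C2 rises to a double bond as well, giving a vinyl group. C8-C6 drops to a single bond, and C2-C9 drops to a single bond. C9 comes out as a stereocentre that bears chlorine, the vinyl group and the new link to C8. At the saddle point the reacting atoms form a ring of six atoms, and the calculation finds it in a boat shape.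

A chemist who wants to use such a result asks how high the hill is. For that a convention is needed: barriers are counted from the reactant at its lowest located minimum; unless something else is named they are given in electronic energy, in the gas phase, at B3LYP-D3(BJ)/def2-SVP. This is also the level at which the saddle point and the minima on both sides were optimised; every other level is a single point on those geometries.

What happens to the barrier when the dispersion term is left out? What does each of the other levels make of it? How far apart do the answers lie for this one saddle point?

The shifts come before the barriers. As for the dispersion term, at B3LYP-D3(BJ)/def2-SVP, in electronic energy, the D3(BJ) dispersion term lowers the barrier, counted from the reactant at its lowest located minimum, by 4.2 kcal/mol. For the next level, in electronic energy in the gas phase, the change from B3LYP-D3(BJ)/def2-SVP to M06-2X/6-311+G(d,p)//B3LYP-D3(BJ)/def2-SVP raises the barrier, counted from the reactant at its lowest located minimum, by 5.9 kcal/mol. For the remaining one, in electronic energy in the gas phase, the change from B3LYP-D3(BJ)/def2-SVP to ωB97M-V/def2-TZVP//B3LYP-D3(BJ)/def2-SVP raises the barrier, counted from the reactant at its lowest located minimum, by 6.2 kcal/mol.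

Now the heights themselves, in the same order of levels: the barrier in electronic energy above the reactant at its lowest located minimum in the gas phase, always with the saddle point and the minima on both sides as optimised at B3LYP-D3(BJ)/def2-SVP, comes to 30.7 kcal/mol at B3LYP-D3(BJ)/def2-SVP, 34.9 kcal/mol at B3LYP/def2-SVP, 36.7 kcal/mol at M06-2X/6-311+G(d,p) and 36.9 kcal/mol at ωB97M-V/def2-TZVP.

What does the ketone return once the hill is crossed? At the geometry's own level the computed answer is a -19.6 kcal/mol reaction energy in electronic energy between the separate, relaxed molecules of the two sides at B3LYP-D3(BJ)/def2-SVP in the gas phase. With the dispersion term left out the calculation gives a -17.8 kcal/mol reaction energy in electronic energy between the separate, relaxed molecules of the two sides at B3LYP/def2-SVP//B3LYP-D3(BJ)/def2-SVP in the gas phase. The third level yields a -19.7 kcal/mol reaction energy in electronic energy between the separate, relaxed molecules of the two sides at M06-2X/6-311+G(d,p)//B3LYP-D3(BJ)/def2-SVP in the gas phase. The fourth has a -20.1 kcal/mol reaction energy in electronic energy between the separate, relaxed molecules of the two sides at ωB97M-V/def2-TZVP//B3LYP-D3(BJ)/def2-SVP in the gas phase.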